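The bonds to be made and broken can be read from `C[C:5](=[CH2:1])[CH2:3][B-:8](F)(F)[N+:9](C)=[CH2:6]>>C[C:5]([CH2:1][CH2:6][N:9](C)[B:8](F)F)=[CH2:3]`: C1-C6 forms and C3-B8 breaks. The step drawn here, read from left to right, is a transfer of the allyl group from boron to the imine carbon within the adduct of an allylborane with an imine, over a ring of six, giving an aminoborane. The reactant is one molecule with a formal negative charge on B8 and a formal positive charge on N9, and these two atoms are bonded to each other. B8 carries two fluorines and the methylene C3. N9 carries a methyl group and is double-bonded to the methylene C6. C3 is joined to C5, which bears a methyl group and is double-bonded to the methylene end C1. Along with the new bond between C1 and C6, C1-C5 drops to a single bond, C5-C3 rises to a double bond, and N9-C6 drops to a single bond. In the product, C6 is a methylene joined to N9 and C1, C3 is a methylene end on C5, B8 is three-coordinate with N9 and two fluorines as its neighbours, and neither B8 nor N9 carries a formal charge. The level is B3LYP-D3(BJ)/def2-SVP throughout, and the kind of energy is electronic; nothing was optimised in a solvent model: the gas-phase geometries are kept, and the energy in such a model is computed on them as they are; barriers are heights above the reactant at its lowest located minimum. The path computed for this step runs through the boat saddle point. This step has a barrier of 12.4 kcal/mol in the gas phase and one of 13.5 kcal/mol in a conductor-like polarizable continuum model of toluene, a shift of +1.1 kcal/mol with the change of medium. Taking the 81 counted steps of the class together, the median shift of the barrier is +1.2 kcal/mol; eight of ten lie between +0.5 kcal/mol and +1.8 kcal/mol; this step, itself counted, lies within that span. As for a further step of this class, its barrier in the gas phase plus 1.2 kcal/mol stands for the one in the conductor-like model of toluene, in most cases within 0.7 kcal/mol, the span's greatest distance from the median; the margin tells how well the one medium's barrier can stand in for the other's, nothing on the continuum model's accuracy; more than half of the median shift is margin here (0.7 kcal/mol of 1.2 kcal/mol): the direction carries to a further step, the size much less so. On the present step 12.4 kcal/mol plus 1.2 kcal/mol comes out at 13.6 kcal/mol, beside 13.5 kcal/mol computed in the conductor-like model of toluene, so that 0.1 kcal/mol lies between the two, inside the margin; had nothing been added, 1.1 kcal/mol would lie between the two.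

How often such an estimate holds was counted on some computed cases of the class; for further cases it may hold less often.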